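How high is the barrier of this step, and which number should I quote for it?

Let us look first at the groups around the reacting atoms in the drawing: `C/[CH:5]=[S+:9]/[O-:6].FC(F)(F)[C:8]#[C:1]C(F)(F)F>>C[C@@H:5]1[S:9][O:6][C:1](C(F)(F)F)=[C:8]1C(F)(F)F`. C5 bears a methyl group and a hydrogen, and it is double-bonded to S9, which carries O6. C8 and C1 each bear a trifluoromethyl group, and a triple bond joins them.

The step drawn here, read from left to right, is a 1,3-dipolar cycloaddition of a sulfine (a thiocarbonyl oxide) to an alkyne.

Two bonds form, C5-C8 and O6-C1. C5-S9 drops to a single bond, and C8-C1 drops to a double bond. A ring of five atoms closes, made of C5, S9, O6, C1 and C8.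

What would one expect from these structures before any calculation? The forecaster reasoned that the two trifluoromethyl groups would make the alkyne electron-poor and a willing partner for the dipole. It reasoned that the sulfine would be a weak dipole. The forecaster expected some cost from the trifluoromethyl groups bending back. The forecaster judged the barrier by setting these points against each other. For the reaction energy, the forecaster reasoned that consuming a triple bond and gaining two new single bonds and a ring double bond would make the step strongly exothermic. It expected the ring sulfur-oxygen single bond to offset part of that.

Now let us turn to the calculation. For everything that comes, the level is ωB97M-V/def2-TZVP//B3LYP-D3(BJ)/def2-SVP in the gas phase and the energies are given in electronic energy, unless something else is named; a barrier is counted from the separated molecules. The calculation finds a barrier of 12.8 kcal/mol in electronic energy above the separated molecules at ωB97M-V/def2-TZVP//B3LYP-D3(BJ)/def2-SVP in the gas phase.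

On the height of this climb, the blind forecast of 15.0 kcal/mol for the barrier in electronic energy above the separated molecules at ωB97M-V/def2-TZVP//B3LYP-D3(BJ)/def2-SVP in the gas phase lies 2.2 kcal/mol over the calculated value.

That is one number for one saddle point, and other kinds of energy come next. The first correction concerns the zero-point vibrations, and the step then has a barrier of 13.8 kcal/mol in electronic energy with zero-point energy above the separated molecules at ωB97M-V/def2-TZVP//B3LYP-D3(BJ)/def2-SVP in the gas phase. Enthalpy comes next, with a barrier of 13.3 kcal/mol in enthalpy above the separated molecules at ωB97M-V/def2-TZVP//B3LYP-D3(BJ)/def2-SVP in the gas phase. Free energy brings a barrier of 26.9 kcal/mol in free energy (harmonic, 1 atm) above the separated molecules at ωB97M-V/def2-TZVP//B3LYP-D3(BJ)/def2-SVP in the gas phase. Seen as a shift, going from electronic energy to free energy (harmonic, 1 atm) at B3LYP-D3(BJ)/def2-SVP in the gas phase raises the barrier, counted from the separated molecules, by 14.1 kcal/mol.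

The treatment of low modes after Grimme gives each vibration an entropy between that of a harmonic oscillator and that of a free rotor, closer to the rotor the softer the vibration, while zero-point energy and enthalpy stay harmonic. Treated this way, the step has a barrier of 26.9 kcal/mol in free energy (low modes after Grimme, 1 atm) above the separated molecules at ωB97M-V/def2-TZVP//B3LYP-D3(BJ)/def2-SVP in the gas phase. The change of standard state brings a barrier of 25.0 kcal/mol in free energy (low modes after Grimme, 1 M) above the separated molecules at ωB97M-V/def2-TZVP//B3LYP-D3(BJ)/def2-SVP in the gas phase.

So you quote the number together with its kind of energy, its zero and its standard state. Now we can follow the step to where it leads.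

The step has a -54.2 kcal/mol reaction energy in electronic energy between the minima at the two ends of the path at ωB97M-V/def2-TZVP//B3LYP-D3(BJ)/def2-SVP in the gas phase. The same path shows a -63.3 kcal/mol reaction energy in electronic energy between the minima at the two ends of the path at B3LYP-D3(BJ)/def2-SVP in the gas phase. Last comes a -59.5 kcal/mol reaction energy in electronic energy between the separate, relaxed molecules of the two sides at ωB97M-V/def2-TZVP//B3LYP-D3(BJ)/def2-SVP in the gas phase.

The blind forecast of -46.0 kcal/mol for the reaction energy in electronic energy between the separate, relaxed molecules of the two sides at ωB97M-V/def2-TZVP//B3LYP-D3(BJ)/def2-SVP in the gas phase lies 13.5 kcal/mol over the calculated value.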